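`c1ccc([C:8]2=[N:6][C@H:4](C3CC3)[CH2:2]2)cc1>>c1ccc([C:8](/[N:6]=[CH:4]\C2CC2)=[CH2:2])cc1`

`F[C@@H:4]1[CH2:2][C:8](c2ccccc2)=[N:6]1>>F/[CH:4]=[N:6]\[C:8](c1ccccc1)=[CH2:2]`

Read from left to right, both reactions drawn here are of one class: each is a four-electron ring opening of a 1-azetine.

Same in both: a four-membered ring of three carbons and one nitrogen, with a phenyl group on the carbon of its one double bond. Going round the ring by labels, C8 bears the phenyl group and is double-bonded to N6, N6 is singly bonded to C4, C4 is singly bonded to C2, and C2, a methylene, is singly bonded to C8. The bond changes are shared as well. C2-C4 breaks, and that opens the ring. C2-C8 rises to a double bond. N6-C4 rises to a double bond. C8-N6 drops to a single bond. The one group that differs stands on C4, beside a single hydrogen: the cyclopropyl member has a cyclopropyl ring there, the fluoro member a fluorine atom. Either way it sits directly on a reacting atom, at one end of the bond that breaks. The three-membered ring of the cyclopropyl member stays closed in its product. Each product is an open chain running C2, C8, N6, C4: a terminal methylene at C2, the phenyl group still on C8, and the varied group at the far end on C4.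

No structure is optimised anew in the solvent model: the geometries are the gas-phase ones; at 1.0 kcal/mol or less a gap counts as too close to call; the numbers compared are electronic energies at B3LYP-D3(BJ)/def2-SVP; both members' barriers are counted from the reactant at its lowest located minimum.

The barriers in the gas phase are 36.6 kcal/mol for the cyclopropyl member and 41.0 kcal/mol for the fluoro member; the cyclopropyl member's is the lower by 4.4 kcal/mol.

In a conductor-like polarizable continuum model of toluene the calculation gives 36.8 kcal/mol for the cyclopropyl member and 41.6 kcal/mol for the fluoro member; between the two lies a gap of 4.8 kcal/mol, the cyclopropyl member being the lower.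

Going from the gas phase to the conductor-like model of toluene, the barrier of the cyclopropyl member moves by +0.2 kcal/mol, that of the fluoro member by +0.6 kcal/mol; the gap, the fluoro member's barrier less the cyclopropyl member's, goes from +4.4 kcal/mol to +4.8 kcal/mol: a move of 0.4 kcal/mol.

Across 399 counted pairs of 336 reactions in this class, 0.2 kcal/mol is the median size of a barrier's move and 0.2 kcal/mol that of a gap's; eight of ten gaps move by 0.5 kcal/mol or less; the order that is called in the gas phase, in 266 pairs, stands in the conductor-like model of toluene in 256, is turned round in none and is too close to call in 10; the count holds this pair too.

When a further pair of the class is taken up, the gap in the conductor-like model of toluene is estimated as the gap in the gas phase, plus or minus 0.5 kcal/mol in eight cases of ten; a barrier by itself moves by 0.2 kcal/mol in the median, no further than a gap (0.2 kcal/mol); what is counted is how the change of medium carries through a pair, not the error of the continuum model.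

Worked on this pair: a move of 0.4 kcal/mol, within the 0.5 kcal/mol that eight of ten keep; the cyclopropyl member has the lower barrier in the gas phase and in the conductor-like model of toluene alike: the order holds.

How often such an estimate holds was counted on some computed cases of the class; for further cases it may hold less often.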